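`O=[C:7]=[CH:3]F.C[C:9]1=[CH:2]C1`

On the ketene carbon C3 sit a fluorine and a hydrogen, and on the ring carbon C9 a methyl group: `O=[C:7]=[CH:3]F.C[C:9]1=[CH:2]C1>>C[C@:9]12C[C@H:2]1[C:7](=O)[C@@H:3]2F`. As drawn, from left to right, this step is a [2+2] cycloaddition of a ketene with an alkene to a cyclobutanone. Left side: the ketene has C7 double-bonded to its oxygen and to C3. Also on the left side: a methylcyclopropene, a three-membered ring whose double bond is C2-C9; C2 carries a hydrogen, and the third ring atom is a methylene carbon joined to both C2 and C9. Product side: one molecule, a cyclobutanone ring of C9, C2, C7 and C3, fused along C2-C9 to the three-membered ring. C3-C9 is a new bond, joining the fluorine-bearing carbon to the methyl-bearing one. C7-C2 is a new bond, joining the carbonyl carbon to the other ring carbon. C3-C7 drops to a single bond. C2-C9 drops to a single bond. The product is drawn with defined configuration at C9, C2 and C3. The comparison is of electronic energies in the gas phase; each reaction energy is taken between the separate, relaxed molecules of the two sides; one set of geometries, optimised at B3LYP-D3(BJ)/def2-SVP, serves both levels. At M06-2X/def2-TZVP this step's reaction energy is -63.7 kcal/mol; at ωB97M-V/def2-TZVP it is -66.4 kcal/mol: a shift of -2.7 kcal/mol. Within the class, over 85 counted steps, the median shift is -2.9 kcal/mol and eight of ten fall between -3.6 kcal/mol and -2.5 kcal/mol; among those counted, this step lies inside that span. With a further step of this class in hand, take 2.9 kcal/mol off the value at M06-2X/def2-TZVP, and the result estimates that step's reaction energy at ωB97M-V/def2-TZVP, usually to within 0.7 kcal/mol, that span's farthest reach from its median; what the margin covers is the shift's spread among the counted steps, not the error of either level. This step by the rule: -63.7 kcal/mol less 2.9 kcal/mol comes to -66.6 kcal/mol; the value computed at ωB97M-V/def2-TZVP is -66.4 kcal/mol, a gap of 0.2 kcal/mol, inside the margin.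

How often such an estimate holds was counted on some computed cases of the class; for further cases it may hold less often.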